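`O=[C:3](CCO)[O:7][CH3:5]`

Methyl ester step, for later. Read off the drawing: C3 is the carbonyl carbon of an ester group and carries the carbonyl oxygen and a two-carbon chain. The chain starts with a methylene group next to C3, and a second methylene group carries a hydroxyl group. O7 is the singly bonded oxygen of the ester, joined to C3 on one side and to the methyl carbon C5 on the other, and H5 is one of the three hydrogens on C5. The whole step as drawn: `O=[C:3](CCO)[O:7][CH3:5]>>[O:7]=[CH2:5].O=[CH:3]CCO`. In this step, as in every member of its class, a carbon-hydrogen bond forms, a carbon-hydrogen bond breaks, a carbon-oxygen bond breaks and a carbon-oxygen single bond becomes a double bond; the members are steps that start from one molecule, all from two public data sets and recomputed here. The sorting looks at the changing bonds and at which of them share an atom, at nothing beyond in the molecule; the members hold up to 9 non-hydrogen atoms.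

One molecule, the hydroxy-substituted methyl ester, comes apart into two. On the drawing, C5-H5 breaks and O7-C3 breaks, C3-H5 forms, and C5-O7 rises to a double bond. At the saddle point the reacting atoms C3, O7, C5 and H5 form a ring of four atoms. What is new on the product side: C3 now bears the former H5 where it bore O7, which makes it an aldehyde carbon, and O7 and C5 make up formaldehyde, with C5 bearing two hydrogens.

Both barriers count from the minimum at the reactant end of the path, at B3LYP-D3(BJ)/def2-SVP, with geometries and harmonic frequencies of that level, as an ideal gas at 298.15 K and 1 atm; in this class one molecule passes through the saddle point. Three terms lead from the electronic barrier to the free energy of activation: zero-point energy, thermal enthalpy, and minus the temperature times the entropy, each as a change. This step's barrier goes from 80.8 kcal/mol in electronic energy to 77.7 kcal/mol in free energy: by -3.1 kcal/mol. The class is counted over 63 steps: their median correction is -4.1 kcal/mol, and four in five of them fall between -5.7 kcal/mol and -2.8 kcal/mol; the step told here lies inside that range. With only the electronic barrier of a further step in hand: take off 4.1 kcal/mol, keep 1.6 kcal/mol as margin; at least four of five counted steps lay inside. Checked on this step itself: 76.7 kcal/mol from the rule, 77.7 kcal/mol from the calculation, a distance of 1.0 kcal/mol, inside the margin.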